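Reading the drawing before anything else: `c1ccc([C:9]#[N+:4][CH2-:5])cc1.FC(F)(F)C[C:3]#[CH:1]>>FC(F)(F)C[C:3]1=[CH:1][C:9](c2ccccc2)=[N:4][CH2:5]1`. On the left stands `c1ccc([C:9]#[N+:4][CH2-:5])cc1`, with a phenyl ring on C9 and a bare methylene end at C5, with N4 between them. The alkyne `FC(F)(F)C[C:3]#[CH:1]` has only its hydrogen on C1. C3 carries a methylene arm, and the trifluoromethyl group sits on that arm. Swap that group for the 3-furyl group and the alkyne becomes `c1cc(C[C:3]#[CH:1])co1`, while the other reactant stays as it is. Two bonds form, C9-C1 and C5-C3. The changed group sits on the carbon next to C3, one atom removed from a carbon that gains a bond. The product `FC(F)(F)CC1=CC(c2ccccc2)=NC1` holds a five-membered ring.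

The forecaster reasoned that the rate would hang mainly on how low the empty orbital of the alkyne would sit. The forecaster thought that the 3-furyl group would leave the triple bond much like a plain alkyl group. The trifluoromethyl group should pull density out of the triple bond through the saturated carbon and lower that empty orbital. The forecaster expected the trifluoromethyl member to have the lower barrier. It reasoned that the pull would act inductively only, and it guessed a figure for the gap.

What follows is electronic energy at ωB97M-V/def2-TZVP on geometries from B3LYP-D3(BJ)/def2-SVP in the gas phase, with each barrier counted from the separated molecules, wherever nothing else is named. On direction, the blind forecast that the trifluoromethyl member would have the lower barrier holds: the barrier in electronic energy above the separated molecules at ωB97M-V/def2-TZVP//B3LYP-D3(BJ)/def2-SVP in the gas phase for the 3-furyl member, 9.1 kcal/mol, is higher than that for the trifluoromethyl member, 7.4 kcal/mol. The blind forecast of 1.5 kcal/mol for the gap by which the trifluoromethyl member would lie below the other, both barriers taken in electronic energy above the separated molecules at ωB97M-V/def2-TZVP//B3LYP-D3(BJ)/def2-SVP in the gas phase, came out 0.2 kcal/mol too small, which counts as a hit. Swapping the one group, the barrier in electronic energy above the separated molecules at ωB97M-V/def2-TZVP//B3LYP-D3(BJ)/def2-SVP in the gas phase of the 3-furyl member lies 1.7 kcal/mol above that of the trifluoromethyl member.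

Now the transition states, bond by bond. By bond order is meant the Wiberg bond order in the IAO basis, at B3LYP-D3(BJ)/def2-SVP. C5-C3 forms on the carbon that bears the changed arm, and C9-C1 forms at the other end of the alkyne. For the distances, C9-C1 at the transition state of the trifluoromethyl member, 2.44 Å, is shorter than C5-C3, 2.55 Å. In the other member, C9-C1 at the transition state of the 3-furyl member, 2.45 Å, is shorter than C5-C3, 2.52 Å. As for progress, C5-C3 and C9-C1 are about equally far along at the transition state of the trifluoromethyl member. Likewise, at the transition state of the 3-furyl member, C5-C3 and C9-C1 are about equally far along. The two members are about the same in the C9-C1 distance, the C5-C3 distance, the mean share of their change in bond order that the two forming bonds have made and the synchronicity, all at the transition state. On position along the path, the transition state is early in both members.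

Where the step ends: the reaction energy in electronic energy between the separate, relaxed molecules of the two sides at ωB97M-V/def2-TZVP//B3LYP-D3(BJ)/def2-SVP in the gas phase for the trifluoromethyl member, -97.9 kcal/mol, and that for the 3-furyl member, -97.7 kcal/mol, are about the same. One more pair of barriers to keep beside the first: the barrier in electronic energy above the separated molecules at B3LYP-D3(BJ)/def2-SVP in the gas phase for the 3-furyl member, 6.3 kcal/mol, is higher than that for the trifluoromethyl member, 4.6 kcal/mol.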